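`C[C:8]#[N+:9][N-:6][C:5](c1cccc(C#N)c1)=[C:7](C)[CH3:3]`

Let us start with what is on the board. C8 is the nitrile carbon: it carries a methyl group and is bound to N9, and N9 is bound to N6. N6 sits on C5, which carries a cyanophenyl ring and is double-bonded to C7. C7 carries two methyl groups, and C3 is the carbon of one of them, with H3 on it. Here is the whole change as drawn: `C[C:8]#[N+:9][N-:6][C:5](c1cccc(C#N)c1)=[C:7](C)[CH3:3]>>C/[CH:8]=[N:9]/[N:6]=[C:5](/c1cccc(C#N)c1)[C:7](C)=[CH2:3]`. As drawn, from left to right, this step is a [1,6] shift of hydrogen from a methyl group, cis to the dipole on the far carbon of the vinyl group, to the nitrile carbon of an N-vinyl nitrile imine, giving an azine. This shift is one of two rival steps of this nitrile imine, and this calculation does not show it to beat the other, ring closure to a 4H-pyrazole.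

Reading the right-hand side, we find the former H3 on C8, so H3-C8 forms and H3-C3 breaks. In the same step C3-C7 rises to a double bond, C7-C5 drops to a single bond, C5-N6 rises to a double bond and C8-N9 drops from a triple to a double bond. How high does the saddle point between these two structures stand? And which of the possible figures do we mean when we say "the barrier"?

The setting, unless another is named: electronic energy, ωB97M-V/def2-TZVP//B3LYP-D3(BJ)/def2-SVP, the gas phase, with a barrier measured from the reactant at its lowest located minimum. Our starting figure for this hydrogen shift is a barrier that comes to 24.4 kcal/mol above the reactant at its lowest located minimum, in electronic energy at ωB97M-V/def2-TZVP//B3LYP-D3(BJ)/def2-SVP in the gas phase.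

Now we walk through the kinds of energy, one at a time. The vibrational ground state enters with a barrier that comes to 22.0 kcal/mol above the reactant at its lowest located minimum, in electronic energy with zero-point energy at ωB97M-V/def2-TZVP//B3LYP-D3(BJ)/def2-SVP in the gas phase. Next the calculation offers a barrier that comes to 21.0 kcal/mol above the reactant at its lowest located minimum, in enthalpy at ωB97M-V/def2-TZVP//B3LYP-D3(BJ)/def2-SVP in the gas phase. The free energy of activation is the Gibbs energy difference between the saddle point and the reactant, the quantity that enters a rate in transition state theory. For this step we write down a barrier that comes to 24.0 kcal/mol above the reactant at its lowest located minimum, in free energy (harmonic, 1 atm) at ωB97M-V/def2-TZVP//B3LYP-D3(BJ)/def2-SVP in the gas phase. Changing the standard state, we have a barrier that comes to 24.0 kcal/mol above the reactant at its lowest located minimum, in free energy (harmonic, 1 M) at ωB97M-V/def2-TZVP//B3LYP-D3(BJ)/def2-SVP in the gas phase. Treating the low modes separately, we arrive at a barrier that comes to 23.3 kcal/mol above the reactant at its lowest located minimum, in free energy (low modes after Grimme, 1 atm) at ωB97M-V/def2-TZVP//B3LYP-D3(BJ)/def2-SVP in the gas phase. With the other standard state once again, we note a barrier that comes to 23.3 kcal/mol above the reactant at its lowest located minimum, in free energy (low modes after Grimme, 1 M) at ωB97M-V/def2-TZVP//B3LYP-D3(BJ)/def2-SVP in the gas phase.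

Now we keep the geometries and change the method alone. With the saddle point and the minima on both sides kept as optimised at B3LYP-D3(BJ)/def2-SVP, the barrier in electronic energy above the reactant at its lowest located minimum in the gas phase comes to 22.1 kcal/mol at B3LYP-D3(BJ)/def2-SVP, 22.2 kcal/mol at B3LYP/6-31G(d), 21.4 kcal/mol at B3LYP-D3(BJ)/6-31G(d), 24.2 kcal/mol at ωB97X-D/def2-TZVP and 24.4 kcal/mol at ωB97M-V/def2-TZVP. Let us take these one comparison at a time. To begin with, going from B3LYP-D3(BJ)/def2-SVP to B3LYP/6-31G(d)//B3LYP-D3(BJ)/def2-SVP, in electronic energy in the gas phase, moves the barrier, counted from the reactant at its lowest located minimum, by 0.1 kcal/mol: the two values count as about the same. Changing the basis set alone, going from B3LYP-D3(BJ)/def2-SVP to B3LYP-D3(BJ)/6-31G(d)//B3LYP-D3(BJ)/def2-SVP, in electronic energy in the gas phase, moves the barrier, counted from the reactant at its lowest located minimum, by 0.7 kcal/mol: the two values count as about the same. For the remaining functional on our list, going from B3LYP-D3(BJ)/def2-SVP to ωB97X-D/def2-TZVP//B3LYP-D3(BJ)/def2-SVP, in electronic energy in the gas phase, raises the barrier, counted from the reactant at its lowest located minimum, by 2.1 kcal/mol.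

Two continuum solvents remain, each treated by two models. To start, the barrier, counted from the reactant at its lowest located minimum, moves by 0.7 kcal/mol on the way from the gas phase into a conductor-like polarizable continuum model of acetonitrile, at B3LYP-D3(BJ)/def2-SVP, in electronic energy: the two values count as about the same. Next, the barrier, counted from the reactant at its lowest located minimum, moves by 0.4 kcal/mol on the way from the gas phase into the SMD (solvation model based on density) continuum model of acetonitrile, at B3LYP-D3(BJ)/def2-SVP, in electronic energy: the two values count as about the same. Turning to the second solvent, the barrier, counted from the reactant at its lowest located minimum, moves by 0.4 kcal/mol on the way from the gas phase into a conductor-like polarizable continuum model of toluene, at B3LYP-D3(BJ)/def2-SVP, in electronic energy: the two values count as about the same. And finally, the barrier, counted from the reactant at its lowest located minimum, moves by 0.1 kcal/mol on the way from the gas phase into the SMD (solvation model based on density) continuum model of toluene, at B3LYP-D3(BJ)/def2-SVP, in electronic energy: the two values count as about the same.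

Where does the step lead us? The azine lies at the end of the path, with a reaction energy of -30.0 kcal/mol between the minima at the two ends of the path, in electronic energy at ωB97M-V/def2-TZVP//B3LYP-D3(BJ)/def2-SVP in the gas phase. The step has a reaction energy of -25.0 kcal/mol between the minima at the two ends of the path, in electronic energy at B3LYP-D3(BJ)/def2-SVP in the gas phase.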